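`C=C/[CH:4]=[CH:8]\[CH:6]=[CH:2]/[CH2:1]C1CCC1>>C=C[CH2:4]/[CH:8]=[CH:6]\[CH:2]=[CH:1]\C1CCC1`

`C=C/[CH:4]=[CH:8]\[CH:6]=[CH:2]/[CH2:1]C(=O)OCC>>C=C[CH2:4]/[CH:8]=[CH:6]\[CH:2]=[CH:1]\C(=O)OCC`

Each of the two reactions drawn here, read from left to right, is a [1,5]-sigmatropic hydrogen shift.

One group on C1 is swapped between the two structures, and nothing else: the cyclobutyl member carries a cyclobutyl group there, the ethoxycarbonyl member an ethoxycarbonyl group. The cyclobutyl group is a saturated ring of four carbons, joined through one ring carbon. The ethoxycarbonyl group is an ester, joined through its carbonyl carbon.

Each reactant is an open chain of seven carbons with three conjugated double bonds. Starting from the methylene end, it runs through the next carbon to C4, C8, C6, C2 and C1. Apart from the vinyl end, the double bonds are drawn at C4-C8 and C2-C6. C1 is the saturated end of the chain, holding H1 and the group.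

In both reactions, H1-C1 breaks and H1-C4 forms. Along the chain, C1-C2 rises to a double bond and C6-C8 rises to a double bond, while C2-C6 drops to a single bond and C8-C4 drops to a single bond.

The changed group sits directly on a reacting atom: C1 loses H1 and ends up doubly bonded to C2. Each product has C4 as a saturated carbon between the untouched vinyl end and a diene unit that ends at C1, which now holds one hydrogen and the group.

A gap is called only where it is larger than 1.0 kcal/mol; a barrier means, for both members, the height above the reactant at its lowest located minimum; each structure is the one optimised in the gas phase, with the solvent model added by a single-point calculation; electronic energy and the level B3LYP-D3(BJ)/def2-SVP apply to every barrier here.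

The cyclobutyl member's barrier stands at 39.7 kcal/mol and the ethoxycarbonyl member's at 36.4 kcal/mol in the gas phase; the ethoxycarbonyl member's is the lower by 3.3 kcal/mol.

In a conductor-like polarizable continuum model of toluene the barrier is 40.2 kcal/mol for the cyclobutyl member and 36.7 kcal/mol for the ethoxycarbonyl member; the ethoxycarbonyl member's is the lower by 3.5 kcal/mol.

The barriers move by +0.5 kcal/mol for the cyclobutyl member and by +0.3 kcal/mol for the ethoxycarbonyl member between the gas phase and the conductor-like model of toluene; the ethoxycarbonyl member's barrier less the cyclobutyl member's makes a gap of -3.3 kcal/mol before the change and of -3.5 kcal/mol after, a move of 0.2 kcal/mol.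

For the 243 pairs counted in this class, which 139 reactions make up, barriers move by 0.3 kcal/mol in the median, gaps by 0.1 kcal/mol, each taken without its sign; in eight of ten pairs the gap moves by 0.2 kcal/mol at most; of the 113 pairs with a called gap in the gas phase the order is the same in the conductor-like model of toluene for 109, the other way round for none and too close to call for 4; the class's count takes in this pair too.

As for a further pair of this class, the estimate of the gap in the conductor-like model of toluene is the gap in the gas phase, to within 0.2 kcal/mol in eight cases of ten; the barriers themselves move at least twice as far: 0.3 kcal/mol in the median against 0.1 kcal/mol; these numbers leave aside how near the continuum model comes to the truth.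

The gap of this pair moves by 0.2 kcal/mol, which lies within the 0.2 kcal/mol that covers eight cases of ten; and the order stands: the lower barrier is the ethoxycarbonyl member's in the gas phase and in the conductor-like model of toluene.

How often such an estimate holds was counted on some computed cases of the class; for further cases it may hold less often.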